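Student: If I look only at `CC(O)O` and `NC=O`, how high is the barrier to joining them, and what does the saddle point look like?

Tutor: Let me begin with somebody who tried exactly that, a forecaster who saw the structures and no number. The forecaster pictured the four reacting atoms held in one small ring at the saddle point. It reasoned that the hydrogen would have to shift along a sharply bent line. It also reasoned that the carbon-carbon bond would have to form while the carbonyl group gives up its pi character. With no catalyst and no polar surroundings, the forecaster expected the barrier to be large.

Then it looked at the groups around the reacting atoms. The forecaster thought that the two hydroxyl groups on the reacting carbon would pull electron density through the sigma framework and give some back through their lone pairs. It concluded that they would neither steady a partial negative charge on that carbon nor make the hydrogen hydridic. To the forecaster the amide nitrogen should make the carbonyl carbon a poor acceptor for an incoming carbon, while the oxygen should be the readier to take a proton. The forecaster judged that these two effects would partly cancel, and that is how it came to its guess for the barrier. The forecaster assumed that the product would be somewhat stabilised, so it expected a central transition state. It expected a carbon-carbon contact that is still long and a hydrogen-oxygen bond that is partly made.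

Now the structures themselves, with labels: `C[CH:3](O)O.N[CH:1]=[O:8]>>C[C:3](O)(O)[C@@H:1](N)[OH:8]`. In the reactants H3 is bonded to C3, the carbon that carries a methyl group and two hydroxyl groups, and C1 is the carbonyl carbon of the amide, double-bonded to O8. In the product C3-C1 is a new bond, H3-O8 is a new bond, C3-H3 is lost, and C1-O8 drops to a single bond. C3, H3, O8 and C1 make up a ring of four atoms at the saddle point.

What does that ring look like in the calculation? It gives C3-C1 at 2.29 Å and H3-O8 at 1.16 Å and C3-H3 at 1.59 Å at the transition state. To say how much bonding stands behind these distances we need a convention: the bond orders are of Wiberg's kind, in the IAO basis and the charges are IAO charges, at B3LYP-D3(BJ)/def2-SVP on the data set's geometries. By that measure the calculation gives C3-C1 with a bond order of 0.26 at the transition state and H3-O8 with a bond order of 0.44. For the breaking bond it gives C3-H3 with a bond order of 0.26, and for the carbonyl C1-O8 with a bond order of 1.17. As shares of each bond's change: C3-C1 stands at 28% of its change in bond order, H3-O8 stands at 52% of its change in bond order, and C3-H3 stands at 72% of its change in bond order. On the new carbon-carbon bond and the hydrogen's old bond: C3-H3 is further along than C3-C1 at the transition state. On the average over these bonds: the three forming and breaking bonds have made 51% of their change in bond order on average at the transition state.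

Next, the energies, and a word on how they are counted: barriers are counted from the separate reactants, each as the data set optimised it on its own; unless something else is named they are given in electronic energy, in the gas phase, at B3LYP-D3/TZVP. The saddle point and the energies, at B3LYP-D3/TZVP, come from the RGD1 data set, which assigned the saddle point to this reaction with a trained classifier and reports no path followed from it at a DFT level; ours, on the data set's geometries, are the bond orders and charges, at B3LYP-D3(BJ)/def2-SVP. For the addition the calculation gives a 74.0 kcal/mol barrier in electronic energy at B3LYP-D3/TZVP in the gas phase (above the separate reactants, each as the data set optimised it on its own). Between the two sides it gives a reaction energy of -2.2 kcal/mol in electronic energy at B3LYP-D3/TZVP in the gas phase (between the molecules of the two sides, each as the data set optimised it on its own). For the back reaction it gives a reverse barrier of 76.3 kcal/mol in electronic energy at B3LYP-D3/TZVP in the gas phase (above the product as the data set optimised it on its own).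

That leaves the comparison, item by item. On the barrier: the blind forecast of 50.0 kcal/mol for the barrier in electronic energy at B3LYP-D3/TZVP in the gas phase (above the separate reactants, each as the data set optimised it on its own) lies 24.0 kcal/mol under the calculated value. On the new carbon-carbon contact: the blind forecast of 2.10 Å for C3-C1 at the transition state is 0.19 Å shorter than the calculated value. On the hydrogen and the oxygen: the forecast of 1.30 Å for H3-O8 is 0.14 Å longer than the calculated value and counts as a hit. On the place of the saddle point between the two sides: the blind forecast that the transition state would be central holds: this is a central transition state.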